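Start with what stands on the reacting atoms. In the alcohol `C[CH2:6][OH:1]`, C6 carries a methyl group, the hydrogen H6 and the oxygen O1, and O1 carries H1. In the ketone `COc1ccccc1[C:4](C(F)F)=[O:8]`, C4 is double-bonded to O8 and carries a difluoromethyl group and a benzene ring. That ring has a methoxy group on the carbon next to the one bound to C4. The whole change as drawn is `C[CH2:6][OH:1].COc1ccccc1[C:4](C(F)F)=[O:8]>>C[CH:6]=[O:1].COc1ccccc1[C@H:4](C(F)F)[OH:8]`.

Two bonds form, H6-C4 and H1-O8, and two break, H6-C6 and O1-H1. C6-O1 rises to a double bond, and C4-O8 drops to a single bond. As drawn, from left to right, this step is an uncatalysed transfer of two hydrogens from an alcohol to a carbonyl group.

What would one expect from these structures? The forecaster reasoned that the difluoromethyl group would pull electron density from the carbonyl group and make C4 a good acceptor for H6. It reasoned that the alcohol would be a weak hydride donor, with only a methyl group to help at C6. The forecaster expected the transfer of H6 to be the hard part. It expected a high barrier, since no metal or acid would be there to polarize the carbonyl group.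

The forecaster pictured H1 already pointing at O8 in the complex of the two partners. It inferred that H1-O8 would change before O1-H1. It expected a path in two stages, with proton motion toward O8 coming first and the motion of H6 and the rupture of O1-H1 coming next. The forecaster judged that an exothermic step with a heavy hydride part should have a central transition state.

Now to the calculation. Here the level is B3LYP-D3(BJ)/def2-SVP in the gas phase, energies are told in electronic energy and a barrier is measured from the complex of the two partners, save where something else is named. The bond orders are of Wiberg's kind, in the IAO basis and the charges are IAO charges.

Where do H6 and H1 stand on the way up? At 24% of the stretch of the path in which the bonds change, the electronic energy at B3LYP-D3(BJ)/def2-SVP in the gas phase is 12.1 kcal/mol above the complex of the two partners, with H6-C4 at 1.74 Å (bond order 0.10), H1-O8 at 1.55 Å (0.14), H6-C6 at 1.12 Å (0.83), O1-H1 at 0.98 Å (0.74).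

Where does the transition state lie? The transition state lies at 52% of the stretch of the path in which the bonds change. Turning to the bonds of H6 and H1, at 52% of the stretch of the path in which the bonds change, the electronic energy at B3LYP-D3(BJ)/def2-SVP in the gas phase is 24.5 kcal/mol above the complex of the two partners, with H6-C4 at 1.33 Å (bond order 0.47), H1-O8 at 1.23 Å (0.40), H6-C6 at 1.35 Å (0.44), O1-H1 at 1.16 Å (0.47).

How high is the climb to that saddle point? The calculation gives a barrier of 30.1 kcal/mol at ωB97M-V/def2-TZVP//B3LYP-D3(BJ)/def2-SVP in the gas phase, in electronic energy, above the complex of the two partners. Beside it stands a barrier of 24.5 kcal/mol at B3LYP-D3(BJ)/def2-SVP in the gas phase, in electronic energy, above the complex of the two partners. The blind forecast of 40.0 kcal/mol for the barrier in electronic energy above the complex of the two partners at B3LYP-D3(BJ)/def2-SVP in the gas phase lies 15.5 kcal/mol over the calculated value.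

Do the bonds change together or one after the other? Along the path H6-C4 and H1-O8 change together, and along the path H6-C6 and O1-H1 change together. At the transition state, H6-C4, H1-O8, H6-C6 and O1-H1 are about equally far along. For the two bonds to H1, the blind forecast that H1-O8 would change before O1-H1 along the path stays open: the calculation does not settle it.

What of the place of the saddle point along the path? The blind forecast that the transition state would be central holds: early or late is judged here by the bond orders: on average the four forming and breaking bonds have come 50% of their way at the transition state (early under 40%, late over 60%), which makes it central; the place on the way, in per cent of the stretch, is a second measure. The shape of the whole path is the next matter. The blind forecast that the path would run in two stages does not hold: the path has a single stage.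

The point at 52% of the stretch of the path in which the bonds change is not the path's end: its energy stands 29.9 kcal/mol above the minimum at the product end of the path. The step carries a -5.4 kcal/mol reaction energy at B3LYP-D3(BJ)/def2-SVP in the gas phase, in electronic energy, between the minima at the two ends of the path.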